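Student: Which bonds change when these two molecules meet, and how high is the barrier of this step?

Tutor: Start with the drawing, `C[C:6](C)=[S+:9][O-:4].CC/[CH:7]=[CH:3]/C=O>>CC[C@@H:7]1[O:4][S:9][C:6](C)(C)[C@H:3]1C=O`. Two methyl groups sit on C6, and C6 is doubly bonded to S9, which carries the formal positive charge. S9 also holds O4, which carries the formal negative charge. The other molecule is an unsaturated aldehyde with a trans double bond between C3 and C7: C3 bears the formyl group and a hydrogen, and C7 bears an ethyl group and a hydrogen.

As drawn, from left to right, this step is a 1,3-dipolar cycloaddition of a sulfine (a thiocarbonyl oxide) to an alkene.

Two bonds form. C6-C3 is a new bond between the carbon with the two methyl groups and the carbon with the formyl group. O4-C7 is a new bond between the oxygen and the carbon with the ethyl group. C6-S9 drops to a single bond, and C3-C7 drops to a single bond. The product has a new saturated ring of five atoms, O4, S9, C6, C3 and C7, and it carries no formal charges. In that ring, S9 bears no further group, and C3 and C7 each bear one hydrogen beside their formyl and ethyl groups.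

One level throughout, B3LYP-D3(BJ)/def2-SVP, gas phase, geometries and harmonic frequencies included; in this class two molecules meet at the saddle point; each barrier is taken from the separated molecules. The path computed for this step runs through the exo saddle point. No vibration is ever at rest; what all of them keep at absolute zero is the zero-point energy, and its change enters the barrier. With zero-point energy the barrier of this step reads 9.9 kcal/mol, in electronic energy 8.2 kcal/mol: they differ by the correction, +1.7 kcal/mol. +1.5 kcal/mol is the median correction over 491 of the class's steps, and +1.3 kcal/mol to +1.8 kcal/mol holds four in five of them; the step told here lies inside that range. A margin of 0.3 kcal/mol around the electronic barrier plus 1.5 kcal/mol took in at least four in five of these steps: keep it for a further step. On this step the rule predicts 9.7 kcal/mol, the calculation finds 9.9 kcal/mol, 0.2 kcal/mol away, inside the margin. A basis as small as def2-SVP describes oxidised sulfur poorly. On the same geometries the more reliable ωB97M-V/def2-TZVP gives this step an electronic barrier of 19.4 kcal/mol.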